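`C=[C:8]1[C-:9](C)[C@@H:4](C)[NH2+:2]1`

Which bonds have to be made and broken around N2, C4 and C9 in `C=[C:8]1[C-:9](C)[C@@H:4](C)[NH2+:2]1>>C=[C:8](/[C:9](C)=[CH:4]\C)[NH2:2]`? In this step a carbon-nitrogen bond breaks and a carbon-carbon single bond becomes a double bond; the steps of its class, steps that start from one molecule, taken from a public data set and computed anew, all share this pattern of bonds between the same elements. Of a structure only the changing bonds, and which of them have an atom in common, decide on membership; 10 non-hydrogen atoms is the largest member's size.

What is the reactant? It is a single molecule built on a four-membered ring of one nitrogen and three carbons, joined in the order N2, C8, C9, C4. The molecule is neutral overall, with a formal positive charge on N2, which carries two hydrogens, and a formal negative charge on C9. C8 bears an exocyclic methylene group, C9 bears a methyl group, and C4 bears one hydrogen and a methyl group and is a stereocentre as drawn.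

Which bond is lost? N2-C4 breaks. It is a bond of the ring, so the four-membered ring opens, and N2 stays bonded to C8 alone.

What is new in the product? C9-C4 rises to a double bond. C9 now bears its methyl group and C8 on that double bond, C4 bears its hydrogen and methyl group, and C8 and the methyl group on C4 stand on the same side of it. N2 is a neutral amino group on C8, and the open chain carries no formal charge.

Both barriers are electronic energies in the gas phase, counted from the minimum at the reactant end of the path, on geometries from B3LYP-D3(BJ)/def2-SVP. -0.7 kcal/mol: by so much this step's barrier moves from M06-2X/def2-TZVP, 11.7 kcal/mol, to ωB97M-V/def2-TZVP, 11.0 kcal/mol. For that change the class's median is -0.9 kcal/mol over 87 steps computed alike; eight of ten lie between -1.5 kcal/mol and -0.3 kcal/mol; this step lies inside that span. To estimate the barrier at ωB97M-V/def2-TZVP of a next step computed alike, take its barrier at M06-2X/def2-TZVP, add the median of the class and keep 0.6 kcal/mol as allowance; eight of ten or more of the counted steps lay inside. Left as it stands, this step's 11.7 kcal/mol at M06-2X/def2-TZVP lies 0.7 kcal/mol from its barrier at ωB97M-V/def2-TZVP; with the median added the sum reads 10.8 kcal/mol and misses by 0.2 kcal/mol: within the allowance. This step belongs to the 87 steps counted.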